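The question: which bonds change in the step `C[C:5](=O)[O:7]/[CH:9]=[CH:3]\[C:4](c1ccncc1)=[O:6]>>C[C:5](=O)[O:6]/[C:4](c1ccncc1)=[CH:3]\[CH:9]=[O:7]`, and what barrier does the calculation give for it?

O6-C5 has to form and O7-C5 has to break. As drawn, from left to right, this step is a 1,5-shift of an acyl group between the two oxygens of an enol ester of a 1,3-dicarbonyl compound.

In the reactant, C5 is the carbonyl carbon of an acetyl group: it bears a methyl group and a doubly bonded oxygen without a label, and its third bond goes to O7. O7 is the ester oxygen and stands on C9, a vinylic carbon that carries one hydrogen. C9 is double-bonded to C3, which also carries one hydrogen, and C3 is joined by a single bond to C4. C4 is a ketone carbon: it holds O6 as its carbonyl oxygen and bears a pyridine ring, attached through the ring carbon opposite the ring nitrogen. As drawn, O7 and C4 stand on the same side of the C3-C9 double bond. The reacting atoms form a chain of five, O7, C9, C3, C4 and O6, with C5 attached at the O7 end. No atom bears a formal charge, and the pyridine ring and the methyl group take no part in the bond changes.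

Along that chain, four bonds change their order in the same step: C4-C3 rises to a double bond, C9-O7 rises to a double bond, O6-C4 drops to a single bond and C3-C9 drops to a single bond. The product is an aldehyde with O7 as its carbonyl oxygen on C9, and O6 now holds the acetyl group, while C4 bears O6, the pyridine ring and the new double bond to C3.

Electronic energies in the gas phase, barriers from the reactant at its lowest located minimum; both levels on geometries from B3LYP-D3(BJ)/def2-SVP. Between M06-2X/def2-TZVP and ωB97M-V/def2-TZVP this step's barrier moves by -2.2 kcal/mol: from 18.6 kcal/mol to 16.4 kcal/mol. The 160 steps of its class computed alike show -2.1 kcal/mol in the median for that change, eight of ten between -2.6 kcal/mol and -1.7 kcal/mol: this step lies inside that span. A next step of this class computed alike: its barrier at M06-2X/def2-TZVP plus the class's median, give or take 0.5 kcal/mol, is what to expect at ωB97M-V/def2-TZVP: it held in eight of ten or more of these steps. For this step too the sum came within the allowance: 16.5 kcal/mol, 0.1 kcal/mol from its barrier at ωB97M-V/def2-TZVP.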